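Look first at the two molecules as drawn. The diazo compound `C[CH:4]=[N+:6]=[N-:2]` carries a methyl group and one hydrogen on C4; N6 stands in the middle of the chain, and N2 ends it. The alkene `C[C:7](C1CCCC1)=[CH2:3]` has two unlike carbons: C3 is a plain methylene end, while C7 bears a methyl group and a cyclopentyl ring.

What can these two do with each other? One way of joining them is drawn here: `C[CH:4]=[N+:6]=[N-:2].C[C:7](C1CCCC1)=[CH2:3]>>C[C@@H:4]1[N:6]=[N:2][C@:7](C)(C2CCCC2)[CH2:3]1`. C4 and N2 each take a new bond to an alkene carbon, and a ring of five atoms closes. You now have to ask which carbon goes to which end.

That question opens the fork. Paths 1 and 2 form C4-C3 and N2-C7, which puts N2 on the carbon with the two groups; they lead to `C[C@H:4]1[CH2:3][C@:7](C)(C2CCCC2)[N:2]=[N:6]1` and `C[C@H:4]1[CH2:3][C@@:7](C)(C2CCCC2)[N:2]=[N:6]1`. Paths 3 and 4 form C4-C7 and N2-C3, which puts N2 on the methylene carbon; they lead to `C[C@@H:4]1[N:6]=[N:2][CH2:3][C@@:7]1(C)C1CCCC1` and `C[C@@H:4]1[N:6]=[N:2][CH2:3][C@:7]1(C)C1CCCC1`. Within each pair the new bonds are the same, and the two products differ in the configuration at C7 alone. On every path C4-N6 drops to a single bond, and so does C3-C7.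

Two things stay open. Does the way round make a difference to the barrier? And does the configuration at C7?

Go to the transition states, where the reacting atoms form a ring of five atoms. Charges are IAO charges and bond orders are Wiberg bond orders in the IAO basis, at B3LYP-D3(BJ)/def2-SVP. The optimised structures have 2.25 Å for C4-C3 and 2.33 Å for N2-C7 at the transition state of path 1 and 2.26 Å for C4-C3 and 2.33 Å for N2-C7 at the transition state of path 2. On the other side of the fork you find 2.29 Å for C4-C7 and 2.25 Å for N2-C3 at the transition state of path 3 and 2.28 Å for C4-C7 and 2.25 Å for N2-C3 at the transition state of path 4. Which bond has come further on those two paths? C4-C7 and N2-C3 are about equally far along at the transition state of path 3, and C4-C7 and N2-C3 are about equally far along at the transition state of path 4. And where on the path do these saddle points stand? The transition state is early in all four paths.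

Now the energies. Here the level is ωB97M-V/def2-TZVP//B3LYP-D3(BJ)/def2-SVP in the gas phase, energies are told in electronic energy and a barrier is measured from the separated molecules, save where something else is named. All four paths start from the same two molecules. How high does each one go? Set side by side, in rising order of the barrier in electronic energy above the separated molecules at ωB97M-V/def2-TZVP//B3LYP-D3(BJ)/def2-SVP in the gas phase: path 2, 14.8 kcal/mol, and path 1, 15.0 kcal/mol, about the same; path 3, 17.4 kcal/mol, and path 4, 17.6 kcal/mol, about the same.

Take the pair that shares N2-C7. The barrier in electronic energy above the separated molecules at ωB97M-V/def2-TZVP//B3LYP-D3(BJ)/def2-SVP in the gas phase of path 2 and that of path 1 lie 0.2 kcal/mol apart, which counts as about the same, and path 2 and path 1 lie too close to name a winner. Across the fork, the barrier in electronic energy above the separated molecules at ωB97M-V/def2-TZVP//B3LYP-D3(BJ)/def2-SVP in the gas phase of path 3 lies 2.6 kcal/mol above that of path 2. On the remaining path, the barrier in electronic energy above the separated molecules at ωB97M-V/def2-TZVP//B3LYP-D3(BJ)/def2-SVP in the gas phase of path 4 lies 2.8 kcal/mol above that of path 2.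

What do the atoms look like at these saddle points? The alkene carbons show C3 with a charge of -0.32 e at the transition state of path 1 and C7 with a charge of 0.01 e, and on the other side of the fork C3 with a charge of -0.33 e at the transition state of path 3 and C7 with a charge of 0.01 e. What charge does N2 carry? Here, in rising order of the charge on N2 at the transition state: path 1, -0.13 e, and path 2, -0.13 e, about the same; path 3, -0.10 e, and path 4, -0.10 e, about the same.

Does the charge on N2 go along with the barrier here?

Among the four paths, in every pair that differs in both, the lower barrier in electronic energy above the separated molecules at ωB97M-V/def2-TZVP//B3LYP-D3(BJ)/def2-SVP in the gas phase goes with the more negative charge on N2 at the transition state.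

Now the reaction energies. For the four products, in rising order of the reaction energy in electronic energy between the separate, relaxed molecules of the two sides at ωB97M-V/def2-TZVP//B3LYP-D3(BJ)/def2-SVP in the gas phase: path 2, -43.7 kcal/mol, and path 1, -43.3 kcal/mol, about the same; path 3, -39.2 kcal/mol, and path 4, -38.6 kcal/mol, about the same.

Does the reaction energy go along with the barrier here?

Among the four paths, in every pair that differs in both, the lower barrier in electronic energy above the separated molecules at ωB97M-V/def2-TZVP//B3LYP-D3(BJ)/def2-SVP in the gas phase goes with the lower reaction energy between the separate, relaxed molecules of the two sides.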